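The bonds to be made and broken in `C[Se@:2](=[O:8])[CH:9]1CCC(C#N)(C#N)C[CH2:7]1>>C[Se:2][OH:8].N#CC1(C#N)CC[CH:9]=[CH:7]C1` are H7-O8, which forms, and H7-C7 and C9-Se2, which break. The step drawn here, read from left to right, is a selenoxide syn elimination. The reactant `C[Se@:2](=[O:8])[CH:9]1CCC(C#N)(C#N)C[CH2:7]1` is built on a saturated six-membered carbon ring. C9 bears one hydrogen and the selenium atom Se2, and Se2 carries a methyl group and the doubly bonded oxygen O8, with the configuration at selenium specified in the drawing. C7 is a ring methylene next to C9, and H7 is one of its two hydrogens. The ring carbon opposite C9 bears two cyano groups; one methylene links it to C7, and two link it to C9. The product side consists of two separate molecules. In `C[Se:2][OH:8]`, Se2 is bonded to its methyl group and to O8, O8 bears the former H7 as a hydroxyl group, and Se2-O8 drops to a single bond. In `N#CC1(C#N)C[CH:7]=[CH:9]CC1`, a cyclohexene, C7-C9 rises to a double bond, and C7 and C9 each bear one hydrogen. At the transition state, Se2, O8, H7, C7 and C9 form a ring of five atoms. By reaction energy is meant the difference between the separate, relaxed molecules of the two sides; the two levels differ in how the energy is computed, not in the structures: the geometries are those of B3LYP-D3(BJ)/def2-SVP; all energies are electronic energies in the gas phase. From M06-2X/def2-TZVP to ωB97M-V/def2-TZVP this step's reaction energy goes from 0.3 kcal/mol to 1.2 kcal/mol: a shift of +0.9 kcal/mol. Within the class, over 151 counted steps, shifts run from +0.6 kcal/mol to +1.5 kcal/mol in eight cases of ten, with a median of +1.0 kcal/mol; not among those counted, this step lies inside that span. For a further step in this class, add 1.0 kcal/mol to the value at M06-2X/def2-TZVP, and the result estimates that step's reaction energy at ωB97M-V/def2-TZVP, with a margin of 0.5 kcal/mol, that span's farthest reach from its median; such a margin covers the move from one level to the other and says nothing of the error left at the second. Worked on this step, 0.3 kcal/mol plus 1.0 kcal/mol makes 1.3 kcal/mol; the value computed at ωB97M-V/def2-TZVP is 1.2 kcal/mol; the difference, 0.1 kcal/mol, is inside the margin; if the 1.0 kcal/mol is left out, the gap comes to 0.9 kcal/mol.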